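A: First look at the structures: `C[C:4]([O:6][CH2:9][C:7](OC(F)(F)F)=[CH2:8])=[S:3]>>C[C:4](=[O:6])[S:3][CH2:8][C:7](OC(F)(F)F)=[CH2:9]`. The forecaster thought that six atoms would shift their bonds at once.

B: What exactly is drawn?

A: As drawn, from left to right, this step is a concerted [3,3] rearrangement of an O-allylic thiono compound to the S-allylic thiolo compound.

B: Walk me along the atoms.

A: C4 carries a methyl group, a double bond to S3 and a single bond to O6. O6 is bonded to C9, C9 is bonded to C7, and C7 bears the trifluoromethoxy group and a double bond to C8. S3-C8 forms and O6-C9 breaks. C4-O6 rises to a double bond, while S3-C4 drops to a single bond. C9-C7 rises to a double bond, while C7-C8 drops to a single bond.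

B: What was meant to push the step along?

A: The forecaster reasoned that the new carbon-oxygen double bond would be much stronger than the carbon-sulfur double bond it would replace. It concluded that the step would release a great deal of energy.

B: And the look of the transition state?

A: The forecaster inferred that so strong a push would give an early transition state. The forecaster expected O6-C9 to be only somewhat stretched and S3-C8 to be still long. The forecaster argued that large, soft sulfur would keep its partial bond to C8 at a long distance.

B: How high did it put the barrier?

A: The forecaster assumed that compounds of this kind would rearrange readily. It reasoned that the oxygen on C7 would help the transition state a little. It judged that the fluorines would weaken that help, and it expected the barrier to come down somewhat all the same.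

B: Now the calculation.

A: Unless something else is named, an energy here is a free energy (harmonic, 1 M) at ωB97M-V/def2-TZVP on geometries from B3LYP-D3(BJ)/def2-SVP in the gas phase, and a barrier is counted from the reactant at its lowest located minimum. The step comes with a reaction energy of -15.5 kcal/mol in free energy (harmonic, 1 M) between the separate, relaxed molecules of the two sides at ωB97M-V/def2-TZVP//B3LYP-D3(BJ)/def2-SVP in the gas phase.

B: And the climb?

A: The computed path has a barrier in free energy (harmonic, 1 M) above the reactant at its lowest located minimum at ωB97M-V/def2-TZVP//B3LYP-D3(BJ)/def2-SVP in the gas phase that comes to 36.2 kcal/mol. The blind forecast of 25.5 kcal/mol for the barrier in free energy (harmonic, 1 M) above the reactant at its lowest located minimum at ωB97M-V/def2-TZVP//B3LYP-D3(BJ)/def2-SVP in the gas phase lies 10.7 kcal/mol under the calculated value.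

B: Is there one saddle point on the way?

A: The path runs in one stage, and the saddle point carries a single imaginary frequency of 493i cm-1. In the calculation the six reacting atoms form a ring in a chair shape.

B: Take the breaking bond next.

A: The path sets out with O6-C9 measuring 1.42 Å at the reactant end of the path and reaches O6-C9 measuring 1.87 Å at the transition state. The forecast of 2.00 Å for O6-C9 is 0.13 Å longer than the calculated value and counts as a hit.

B: And the bond to sulfur?

A: The product carries S3-C8 measuring 1.84 Å at the product end of the path, and the saddle point has S3-C8 measuring 2.54 Å at the transition state. The forecast of 2.55 Å for S3-C8 is 0.01 Å longer than the calculated value and counts as a hit.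

B: What do the bond orders say?

A: Bond orders are Wiberg bond orders in the IAO basis and charges are IAO charges, at B3LYP-D3(BJ)/def2-SVP. The saddle point has a bond order of 0.46 for O6-C9 at the transition state and a bond order of 0.31 for S3-C8. Around the C4 end of the ring it has a bond order of 1.42 for C4-O6 and a bond order of 1.42 for S3-C4. Around the C7 end it has a bond order of 1.31 for C9-C7 and a bond order of 1.52 for C7-C8.

B: What about the charges on the ring atoms?

A: The charges open with -0.29 e on O6 at the reactant end of the path and reach -0.38 e on O6 at the transition state. Beside them stand -0.36 e on C8 at the reactant end of the path and -0.25 e on C8 at the transition state.

B: Which motion carries the imaginary mode?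

A: O6-C9 makes up 80% of the stretching of the two forming and breaking bonds in the imaginary mode, and S3-C8 makes up 20% of the stretching of the two forming and breaking bonds in the imaginary mode.

B: How far along is the saddle point, then?

A: O6-C9 stands at 51% of its change in bond order at the transition state, and S3-C8 stands at 32% of its change in bond order. On average the two forming and breaking bonds stand at 42% of their change in bond order, with a synchronicity of 0.77 at the transition state. O6-C9 is further along than S3-C8 at the transition state. The blind forecast that the transition state would be early does not hold: the saddle point is central.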